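`N#C[C:1]1=[CH:8][CH:3]=[CH:2]C1.N#C[C:6]#[CH:7]`

The ring to watch has six atoms, running C1, C8, C3, C2, C7, C6 and back to C1, in `N#C[C:1]1=[CH:8][CH:3]=[CH:2]C1.N#C[C:6]#[CH:7]>>N#C[C@:1]12C[C@H:2]([CH:3]=[CH:8]1)[CH:7]=[C:6]2C#N`. The step drawn here, read from left to right, is a Diels-Alder reaction with an alkyne as the dienophile. On the left, `N#C[C:1]1=[CH:8][CH:3]=[CH:2]C1` is a carbon ring of five atoms: its two double bonds, C1-C8 and C3-C2, are joined by the single bond C8-C3, and an unlabelled methylene carbon completes the ring between C1 and C2. A cyano group sits on C1, and C2 carries a hydrogen. The other reactant, `[CH:7]#[C:6]C#N`, is a small alkyne with C6-C7 as its triple bond, a cyano group on C6 and a hydrogen on C7. On the right stands one bicyclic molecule, `N#C[C:6]1=[CH:7][C@H:2]2[CH:3]=[CH:8][C@:1]1(C#N)C2`. Two new bonds form: C1-C6 joins the two carbons that bear cyano groups, and C2-C7 joins the two that bear hydrogens. No drawn bond is gone outright. C1-C8 drops to a single bond, C3-C2 drops to a single bond, and C8-C3 rises to a double bond. C6-C7 drops to a double bond. C1 and C2 are now bridgeheads, each drawn with a defined configuration. Three bridges span them: the methylene carbon, C8-C3 and C6-C7. Both reaction energies are taken between the separate, relaxed molecules of the two sides, the reactant side's energy being taken off the product side's; throughout this class two molecules become one; a single level serves throughout, B3LYP-D3(BJ)/def2-SVP in the gas phase, for geometries and harmonic frequencies too; 298.15 K, every species an ideal gas at 1 atm. For this step the calculation gives a reaction energy of -30.3 kcal/mol in electronic energy and of -14.0 kcal/mol in free energy: its correction is +16.3 kcal/mol. Two molecules end as one, so free motion has turned into vibration: the entropy term alone comes to +13.5 kcal/mol; zero-point energy and thermal enthalpy make up the other +2.8 kcal/mol of the correction. Taking every class together, over 22,021 computed steps in which two molecules become one, none larger than 28 non-hydrogen atoms, the correction has a median of +18.1 kcal/mol, and four in five lie between +16.1 kcal/mol and +19.7 kcal/mol; for a similar step of a class not counted here: add 18.1 kcal/mol to its electronic reaction energy; margin 2.0 kcal/mol. That margin comes from the classes counted, most of them cycloadditions, and does not hold for every class: many steps that join two molecules add only about 15 kcal/mol. +16.6 kcal/mol is the median correction of 121 counted steps of this one class; four in five of them lie from +15.6 kcal/mol to +19.0 kcal/mol; this step's own correction lies inside that range. The reaction energy in free energy of a further step of this class is estimated by its electronic reaction energy plus 16.6 kcal/mol, the margin being 2.4 kcal/mol, that range's farthest reach from its median; it is the correction's spread that the margin measures: how accurate the reaction energy is at this level is another matter. On this step, by the count of molecules alone, -30.3 kcal/mol plus 18.1 kcal/mol gives -12.2 kcal/mol, 1.8 kcal/mol from the computed -14.0 kcal/mol: inside the count's margin of 2.0 kcal/mol. The class's rule yields -30.3 kcal/mol plus 16.6 kcal/mol, that is -13.7 kcal/mol, and leaves 0.3 kcal/mol to the computed -14.0 kcal/mol: inside the class's margin of 2.4 kcal/mol; on this step the class's rule is the closer of the two.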